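How far along its path does the saddle point of this step lie, and where does it stand among the steps of its class?

The groups at the reacting atoms can be read from the reaction as drawn: `O=c1o[cH:4][cH:6][c:2](C(F)(F)F)[cH:3]1.C[C:7]#[C:9]C>>C[C:7]1=[C:9](C)[C@@H:4]2OC(=O)[C@H:3]1[C:2](C(F)(F)F)=[CH:6]2`. The step drawn here, read from left to right, is a Diels-Alder reaction of a 2-pyrone with an alkyne.

The pyrone `O=c1[cH:3][c:2](C(F)(F)F)[cH:6][cH:4]o1` is a six-membered ring of five carbons and one oxygen, with a carbonyl oxygen on the carbon next to the ring oxygen. Four of its carbons carry labels: going round from the ring oxygen to the carbonyl carbon they are C4, C6, C2 and C3. C4 is bonded to the ring oxygen and bears one hydrogen. C3 is bonded to the carbonyl carbon and also bears one hydrogen. C2, next to C3, bears the trifluoromethyl group, and C6, between C2 and C4, bears one hydrogen. The two ring atoms that take up new bonds thus have different neighbours: C4 has the ring oxygen on one side and C6 on the other, while C3 has the carbonyl carbon on one side and the trifluoromethyl-bearing C2 on the other. The alkyne `C[C:7]#[C:9]C` is symmetric as drawn: C7 and C9 are joined by the triple bond, and each carries one methyl group. Only the labels tell its two ends apart.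

In this step C3-C7 forms and C4-C9 forms, so two new carbon-carbon bonds join the alkyne to the ring across C3 and C4. C3-C2 drops to a single bond, C6-C4 drops to a single bond, and C2-C6 rises to a double bond. C7-C9 drops from a triple bond to a double bond. No bond breaks in this step: the ring oxygen stays on C4 and the carbonyl carbon stays on C3.

In the product `C[C:7]1=[C:9](C)[C@H:4]2[CH:6]=[C:2](C(F)(F)F)[C@@H:3]1C(=O)O2`, C3 and C4 are bridgeheads, each with its hydrogen, and three bridges of two atoms each link them. One bridge is C2 and C6, joined by the double bond, with the trifluoromethyl group on C2. The second is C7 and C9, joined by the other double bond, with one methyl group on each. The third is the carbonyl carbon with the ring oxygen. C2 remains bonded to C3, the carbon that has taken on C7, and C6 remains bonded to C4, the carbon that has taken on C9.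

Energies are electronic, at B3LYP-D3(BJ)/def2-SVP in the gas phase, counted from the complex of the two partners; how far a bond has come means the share made of its change in Wiberg bond order between the path's two ends. 27.0 kcal/mol is the barrier, -28.9 kcal/mol the reaction energy. At the saddle point C3-C7 measures 2.29 Å (bond order 0.30) and C4-C9 measures 2.19 Å (bond order 0.34). On the mean the two forming bonds have come 33% of their way at the saddle point; the 234 steps of its class computed alike show a median of 33%, eight of ten between 31% and 35%: this step lies inside that span. These steps split at their median reaction energy, -32.0 kcal/mol: the more downhill half has its saddle points at a median of 32%, the other half at 34%: in this class the bonds have come less far at the saddle points of the more downhill steps; this step is of the less downhill half. Three classes, computed alike and ordered by their median reaction energies, each with that median and, behind it, the median of how far the bonds have come at its saddle points: 286 steps of the kind a [4+2] cycloaddition of an alpha-oxoketene with an alkyne to a 4H-pyran-4-one: -58.4 kcal/mol, 24%; this step's own class, 234 steps: -32.0 kcal/mol, 33%; 138 steps of the kind a [1,5]-sigmatropic shift of an acyl group around a cyclopentadiene ring: -1.4 kcal/mol, 50%. Eight of ten or more of the steps of this step's class keep within 2 points of its median; allow for as much on a next step of the class; less far the more downhill that next step is.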